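The bonds to watch today are the ones that have to go in this reaction: `CC1(C)C[C@H:9]2[N:3]=[N:2][C@@H:4]1[CH:8]=[N:6]2>>CC1(C)C[CH:9]=[N:6][CH:8]=[CH:4]1.[N:2]#[N:3]`. Read it from the left. C4 and C9 are joined by three bridges of two atoms each: N2 and N3, then C8 and N6, then the dimethyl carbon with its methylene neighbour. What must break? C4-N2 breaks and N3-C9 breaks. Look for a new bond between atoms that start apart, and you find none. Cut those two bonds and the nitrogen bridge leaves as `N#N`, while the six-membered ring of `CC1(C)[CH:4]=[CH:8][N:6]=[CH:9]C1` remains. Inside that ring, C4-C8 rises to a double bond, C9-N6 rises to a double bond and N6-C8 drops to a single bond.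

As drawn, from left to right, this step is a retro-Diels-Alder loss of dinitrogen from the bicyclic adduct of an azine and an alkene.

How high is the saddle point on the way there? And when you say "the barrier", which number do you mean? Let us fix a convention: unless something else is named, an energy here is an electronic energy at ωB97M-V/def2-TZVP on geometries from B3LYP-D3(BJ)/def2-SVP in the gas phase, and a barrier is counted from the reactant at its lowest located minimum. On that footing, the calculation assigns this step a barrier of 11.7 kcal/mol in electronic energy above the reactant at its lowest located minimum at ωB97M-V/def2-TZVP//B3LYP-D3(BJ)/def2-SVP in the gas phase.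

Now walk through the kinds of energy, one at a time. Next in line stands a barrier of 9.7 kcal/mol in electronic energy with zero-point energy above the reactant at its lowest located minimum at ωB97M-V/def2-TZVP//B3LYP-D3(BJ)/def2-SVP in the gas phase. Enthalpy is the following stop, and there you find a barrier of 10.0 kcal/mol in enthalpy above the reactant at its lowest located minimum at ωB97M-V/def2-TZVP//B3LYP-D3(BJ)/def2-SVP in the gas phase. Then comes a barrier of 9.4 kcal/mol in free energy (harmonic, 1 atm) above the reactant at its lowest located minimum at ωB97M-V/def2-TZVP//B3LYP-D3(BJ)/def2-SVP in the gas phase.

What do you do with the soft vibrations? In the treatment after Grimme, each vibration's entropy lies between that of a harmonic oscillator and that of a free rotor, the softer the vibration the closer to the rotor, while zero-point energy and enthalpy stay harmonic. Applied to this step, that treatment yields a barrier of 9.4 kcal/mol in free energy (low modes after Grimme, 1 atm) above the reactant at its lowest located minimum at ωB97M-V/def2-TZVP//B3LYP-D3(BJ)/def2-SVP in the gas phase. And the standard state? Switch it and you read a barrier of 9.4 kcal/mol in free energy (harmonic, 1 M) above the reactant at its lowest located minimum at ωB97M-V/def2-TZVP//B3LYP-D3(BJ)/def2-SVP in the gas phase. Make both changes and you arrive at a barrier of 9.4 kcal/mol in free energy (low modes after Grimme, 1 M) above the reactant at its lowest located minimum at ωB97M-V/def2-TZVP//B3LYP-D3(BJ)/def2-SVP in the gas phase.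

Now keep the structures fixed and change the method instead. Here are the levels side by side: on the geometries optimised at B3LYP-D3(BJ)/def2-SVP, the saddle point's and those of the minima on both sides, the barrier in electronic energy above the reactant at its lowest located minimum in the gas phase comes to 8.2 kcal/mol at B3LYP-D3(BJ)/def2-SVP, 10.6 kcal/mol at M06-2X/6-311+G(d,p), 12.2 kcal/mol at ωB97X-D/6-311+G(d,p), 12.0 kcal/mol at ωB97X-D/def2-TZVP and 11.7 kcal/mol at ωB97M-V/def2-TZVP. How far does each one carry the barrier away from the level of the geometries? Going from B3LYP-D3(BJ)/def2-SVP to M06-2X/6-311+G(d,p)//B3LYP-D3(BJ)/def2-SVP, in electronic energy in the gas phase, raises the barrier, counted from the reactant at its lowest located minimum, by 2.4 kcal/mol. Take the next one: going from B3LYP-D3(BJ)/def2-SVP to ωB97X-D/6-311+G(d,p)//B3LYP-D3(BJ)/def2-SVP, in electronic energy in the gas phase, raises the barrier, counted from the reactant at its lowest located minimum, by 4.0 kcal/mol. And for the last comparison, going from B3LYP-D3(BJ)/def2-SVP to ωB97X-D/def2-TZVP//B3LYP-D3(BJ)/def2-SVP, in electronic energy in the gas phase, raises the barrier, counted from the reactant at its lowest located minimum, by 3.8 kcal/mol.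

Where does the step lead?

This step carries a reaction energy in electronic energy between the minima at the two ends of the path at B3LYP-D3(BJ)/def2-SVP in the gas phase that comes to -33.0 kcal/mol.

The calculation also returns a reaction energy in electronic energy between the minima at the two ends of the path at ωB97M-V/def2-TZVP//B3LYP-D3(BJ)/def2-SVP in the gas phase that comes to -35.4 kcal/mol.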